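Two substituents stand out in `Cl[C:8]1=[CH:7][CH:1]=[CH:4]C1.FC[CH:6]=[O:3]>>FC[C@@H:6]1[C@@:8]2(Cl)C[C@H:4]([CH:1]=[CH:7]2)[O:3]1`: a chlorine on C8 of the five-membered ring and a fluoromethyl group on the carbonyl carbon C6. As drawn, from left to right, this step is a hetero-Diels-Alder reaction of a diene with a heterodienophile.

As drawn, C8-C6 and C4-O3 are the two new bonds, formed in the same step. C8-C7, C1-C4 and C6-O3 each drop to a single bond, and C7-C1 rises to a double bond. At the transition state the reacting atoms form a ring of six atoms, in an endo arrangement.

From these structures the forecaster reasoned that the fluoromethyl group should lower the carbonyl's pi antibonding orbital and trim the barrier somewhat. The chlorine on C8 was expected to add some cost at the new quaternary center. The forecaster thought of the step as thermal with no catalyst present, and it guessed the barrier on that footing. The forecaster reasoned that the step would trade one carbon-carbon pi bond and one strong carbon-oxygen pi bond for two sigma bonds in a bicyclic frame. It expected a step that would run downhill by much less than an all-carbon case.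

How high, then, is the barrier? For the numbers that answer this, unless something else is named, an energy here is an electronic energy at ωB97M-V/def2-TZVP on geometries from B3LYP-D3(BJ)/def2-SVP in the gas phase and a barrier is counted from the separated molecules. The calculation arrives at a barrier that comes to 17.9 kcal/mol above the separated molecules, in electronic energy at ωB97M-V/def2-TZVP//B3LYP-D3(BJ)/def2-SVP in the gas phase. The blind forecast of 26.0 kcal/mol for the barrier in electronic energy above the separated molecules at ωB97M-V/def2-TZVP//B3LYP-D3(BJ)/def2-SVP in the gas phase turned out 8.1 kcal/mol too high.

That figure is one of several for the same saddle point. Zero-point energy is the vibrational energy that a molecule keeps even at absolute zero. With this term included, the climb becomes a barrier that comes to 20.5 kcal/mol above the separated molecules, in electronic energy with zero-point energy at ωB97M-V/def2-TZVP//B3LYP-D3(BJ)/def2-SVP in the gas phase. Enthalpy comes next, with a barrier that comes to 19.4 kcal/mol above the separated molecules, in enthalpy at ωB97M-V/def2-TZVP//B3LYP-D3(BJ)/def2-SVP in the gas phase. Free energy brings a barrier that comes to 34.1 kcal/mol above the separated molecules, in free energy (harmonic, 1 atm) at ωB97M-V/def2-TZVP//B3LYP-D3(BJ)/def2-SVP in the gas phase. A separate treatment of the low modes gives a barrier that comes to 34.2 kcal/mol above the separated molecules, in free energy (low modes after Grimme, 1 atm) at ωB97M-V/def2-TZVP//B3LYP-D3(BJ)/def2-SVP in the gas phase. Turning to the standard state, the low-mode treatment gives a barrier that comes to 32.3 kcal/mol above the separated molecules, in free energy (low modes after Grimme, 1 M) at ωB97M-V/def2-TZVP//B3LYP-D3(BJ)/def2-SVP in the gas phase.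

The choice of method can be examined on unchanged structures. Keeping the structures of the saddle point and of the minima on both sides as B3LYP-D3(BJ)/def2-SVP gave them, the barrier in electronic energy above the separated molecules in the gas phase is 13.8 kcal/mol at B3LYP-D3(BJ)/def2-SVP, 20.7 kcal/mol at B3LYP/6-31G(d), 16.7 kcal/mol at M06-2X/6-311+G(d,p), 14.9 kcal/mol at PBE0-D3(BJ)/def2-TZVP and 17.9 kcal/mol at ωB97M-V/def2-TZVP.

Solvent enters last. At B3LYP-D3(BJ)/def2-SVP, in electronic energy, the SMD (solvation model based on density) continuum model of acetonitrile in place of the gas phase raises the barrier, counted from the separated molecules, by 1.1 kcal/mol. At B3LYP-D3(BJ)/def2-SVP, in electronic energy, the SMD (solvation model based on density) continuum model of toluene in place of the gas phase raises the barrier, counted from the separated molecules, by 1.1 kcal/mol.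

There remains the question of where the step leads. The path has a reaction energy of -8.3 kcal/mol between the minima at the two ends of the path, in electronic energy at ωB97M-V/def2-TZVP//B3LYP-D3(BJ)/def2-SVP in the gas phase. The step also has a reaction energy of -14.0 kcal/mol between the separate, relaxed molecules of the two sides, in electronic energy at ωB97M-V/def2-TZVP//B3LYP-D3(BJ)/def2-SVP in the gas phase. The blind forecast of -13.0 kcal/mol for the reaction energy in electronic energy between the separate, relaxed molecules of the two sides at ωB97M-V/def2-TZVP//B3LYP-D3(BJ)/def2-SVP in the gas phase turned out 1.0 kcal/mol too high, which counts as a hit.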